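What could the forecaster see, and what could it not? It had the drawn structures, the list of bonds that change, the level, the medium and the question. It had no number from the calculation: no length, no energy, no charge. You should start from the same place. Look at the reaction: `CC[C:4]([CH:6]=[CH2:2])=[CH2:9].c1coc(C[CH:7]=[O:1])c1>>CC[C:4]1=[CH:6][CH2:2][C@H:7](Cc2ccco2)[O:1][CH2:9]1`.

The step drawn here, read from left to right, is a hetero-Diels-Alder reaction of a diene with a heterodienophile.

Partner A is `[CH2:2]=[CH:6][C:4](=[CH2:9])CC`, which bears C2, C4, C6 and C9, and partner B is `[O:1]=[CH:7]Cc1ccco1`, which bears O1 and C7. Read the labels with care. C4 bears the ethyl group, C6 links C4 to the methylene end C2, and C9 is the other methylene end, on C4. C7 is the aldehyde carbon, and it carries the furylmethyl arm. Two bonds form, C2-C7 and C9-O1, and the product ring has six atoms: O1, C9, C4, C6, C2 and C7. C6-C4 rises to a double bond, while C2-C6, C4-C9 and C7-O1 each drop to a single bond. The path in question is the endo one.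

What did the forecaster make of the height of the climb? The forecaster reasoned that the aldehyde had no acid and no strongly withdrawing group to activate it. It reasoned that the furylmethyl arm would act as a neutral alkyl-type group. The ethyl group on C4 should make the diene modestly electron-rich, with its largest donor character at C9. The forecaster judged the regiochemistry somewhat mismatched, since the oxygen would end up on C9. The carbonyl oxygen's lone pairs should add a little repulsion. The forecaster concluded that these points would weigh against the reaction and set its figure for the barrier by them.

And the two new bonds? The forecaster reasoned that C2-C7 would have the better overlap and should be well developed, while C9-O1 should lag and stay long. The forecaster judged that one bond developed and the other beginning would balance between early and late, so the transition state should be central.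

Now open the calculation, and begin with the geometry. The saddle point is a true one, with a single imaginary frequency of 536i cm-1. Take the new carbon-carbon bond: the optimised structure has a C2-C7 distance of 2.03 Å at the transition state. The forecast of 2.05 Å for C2-C7 is 0.02 Å longer than the calculated value and counts as a hit.

Now cross the ring to the carbon-oxygen bond, where the structure shows a C9-O1 distance of 2.08 Å. The forecast of 2.45 Å for C9-O1 is 0.37 Å longer than the calculated value.

For scale, keep the finished bonds in mind: the path ends with a C2-C7 distance of 1.53 Å at the product end of the path and a C9-O1 distance of 1.41 Å.

Distances are one ruler, and bond orders give you a second. Bond orders are Wiberg bond orders in the IAO basis and charges are IAO charges, at B3LYP-D3(BJ)/def2-SVP. For the two new bonds the saddle point has a bond order of 0.48 for C2-C7 at the transition state and a bond order of 0.33 for C9-O1. What about the old framework of the diene? There you find a bond order of 1.38 for C6-C4, a bond order of 1.42 for C2-C6 and a bond order of 1.47 for C4-C9. In the carbonyl group you find a bond order of 1.45 for C7-O1.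

How far along is that, bond by bond? C2-C7 has covered 48% of the way to its product bond order, and C9-O1 has covered 34% of the way to its product bond order. On average the two forming bonds stand at 41% of their change in bond order. The blind forecast that the transition state would be central holds: this is a central transition state. Along the path the bonds change in one stage.

Where has the charge gone by then? Partner A has given up 0.22 e of charge at the transition state, and partner B has taken up 0.22 e of charge at the transition state. Now look at the two atoms of the new carbon-oxygen bond. O1 goes with -0.38 e on O1 at the reactant end of the path and -0.46 e on O1 at the transition state. For its carbon you have -0.29 e on C9 at the reactant end of the path and -0.14 e on C9 at the transition state.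

That leaves the energies. The setting, unless another is named: electronic energy, ωB97M-V/def2-TZVP//B3LYP-D3(BJ)/def2-SVP, the gas phase, with a barrier measured from the separated molecules. The frontier orbitals come in here: the gap from the HOMO of partner A to the LUMO of partner B at B3LYP-D3(BJ)/def2-SVP, 5.5 eV, and the gap from the HOMO of partner B to the LUMO of partner A at B3LYP-D3(BJ)/def2-SVP, 5.4 eV, are about the same.

What does it cost to bend the two molecules into their saddle-point shapes, and what do you get back? The 26.6 kcal/mol of electronic energy to distort partner A, the 16.0 kcal/mol of electronic energy to distort partner B and the electronic interaction energy of -25.1 kcal/mol between them add up to the barrier of 17.5 kcal/mol in electronic energy above the separated molecules at B3LYP-D3(BJ)/def2-SVP in the gas phase.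

How does the step end? It comes with a reaction energy that comes to -28.3 kcal/mol in electronic energy between the separate, relaxed molecules of the two sides at ωB97M-V/def2-TZVP//B3LYP-D3(BJ)/def2-SVP in the gas phase.

And the height of the climb itself? The calculation arrives at a barrier that comes to 23.9 kcal/mol in electronic energy above the separated molecules at ωB97M-V/def2-TZVP//B3LYP-D3(BJ)/def2-SVP in the gas phase. The blind forecast of 30.0 kcal/mol for the barrier in electronic energy above the separated molecules at ωB97M-V/def2-TZVP//B3LYP-D3(BJ)/def2-SVP in the gas phase lies 6.1 kcal/mol over the calculated value.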